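`CC(=O)c1cccc(-[c:6]2[n:5][s:9][c:3](=O)[o:1]2)c1>>CC(=O)c1cccc([C:6]#[N+:5][S-:9])c1.O=[C:3]=[O:1]`

`O=[c:3]1[o:1][c:6](-c2cccc(Cc3ccccc3)c2)[n:5][s:9]1>>O=[C:3]=[O:1].c1ccc(Cc2cccc([C:6]#[N+:5][S-:9])c2)cc1`

As drawn, from left to right, either reaction is a loss of carbon dioxide from a 1,3,4-oxathiazol-2-one to a nitrile sulfide.

The single change between the two structures is one group on the benzene ring: the acetyl member carries an acetyl group at the position where the benzyl member carries a benzyl group. The acetyl group consists of a carbonyl carbon bearing a methyl group. The benzyl group consists of a methylene carbon bearing a phenyl ring.

The rest of the drawing is common to both members. Each reactant contains a five-membered heterocycle made up of one oxygen, one sulfur, one nitrogen and two carbons. Around this ring run O1, C3, S9, N5 and C6. C3 bears a carbonyl oxygen outside the ring, and C6 bears the benzene ring.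

In both members, C6-O1 breaks and S9-C3 breaks, and the drawing shows no new bond between atoms that were previously unconnected. C3-O1 rises to a double bond, and C6-N5 rises to a triple bond. The varied group stands on no atom that loses a bond and next to no such atom: it is further off, meta to the benzene carbon bonded to C6.

The ring opens into two products. One is carbon dioxide, made of C3, O1 and the carbonyl oxygen. The other is the chain C6, N5, S9, with a positive formal charge on N5 and a negative one on S9, attached to the benzene ring with the acetyl or benzyl group in place.

No lower barrier is named where the two lie within 1.0 kcal/mol; for either member a barrier is the height above the reactant at its lowest located minimum; every barrier below is an electronic energy at B3LYP-D3(BJ)/def2-SVP; each structure is the one optimised in the gas phase, with the solvent model added by a single-point calculation.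

The acetyl member comes to a barrier of 34.7 kcal/mol in the gas phase, the benzyl member to one of 33.5 kcal/mol, a gap of 1.2 kcal/mol with the benzyl member as the lower.

The acetyl member's barrier stands at 34.0 kcal/mol and the benzyl member's at 33.0 kcal/mol in a conductor-like polarizable continuum model of toluene; at 1.0 kcal/mol apart the two are too close to call.

From the gas phase to the conductor-like model of toluene the acetyl member's barrier moves by -0.7 kcal/mol and the benzyl member's by -0.5 kcal/mol; the benzyl member's barrier less the acetyl member's makes a gap of -1.2 kcal/mol before the change and of -1.0 kcal/mol after, a move of 0.2 kcal/mol.

Over 189 counted pairs, made of 157 reactions of this class, barriers move by 0.5 kcal/mol in the median, gaps by 0.3 kcal/mol, each taken without its sign; in eight of ten pairs the gap moves by 0.6 kcal/mol at most; where the gap is called in the gas phase, in 73 pairs, the order holds in the conductor-like model of toluene in 63, turns in none and is too close to call in 10; the count takes in this pair too.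

As for a further pair of this class, what the gap is in the gas phase serves as the estimate in the conductor-like model of toluene, and eight of ten stay within 0.6 kcal/mol of that; a barrier by itself moves by 0.5 kcal/mol in the median, more than a gap (0.3 kcal/mol) but less than twice as far; these numbers leave aside how near the continuum model comes to the truth.

With 0.2 kcal/mol, the move of this pair's gap lies within the allowance of 0.6 kcal/mol; the order of the two is called in the gas phase and too close to call in the conductor-like model of toluene.

How often such an estimate holds was counted on some computed cases of the class; for further cases it may hold less often.

Outside that comparison, on the same geometries, the more reliable ωB97M-V/def2-TZVP gives gas-phase barriers of 42.3 kcal/mol for the acetyl member and 41.0 kcal/mol for the benzyl member.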